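`[c:12]1([n:4]n[c:5]([CH2:2]Cc2oc(nn2)-c2ccc(C)cc2)[n:9]1-[c:7]1[c:10](ccc[cH:8]1)[Cl:3])-[c:6]1[cH:11]cncc1`

This molecule is a chain of rings built around a central triazole. N9 of the triazole carries a chlorobenzene ring, and C12 carries a pyridine ring through C6. C5 carries a saturated chain of methylene groups, which runs out to an oxadiazole ring, and that oxadiazole ends in a benzene ring with a methyl group.

`[c:12]1([n:4]n[c:5]([CH2:2]Cc2oc(nn2)-c2ccc(C)cc2)[n:9]1-[c:7]1[c:10](ccc[cH:8]1)[Cl:3])-[c:6]1[cH:11]cncc1`

The moving part is N9-C7, the bond from the triazole to the chlorobenzene ring. The motion is a biaryl-type turn through the plane. Around N9-C7, C10 bears a chlorine, C8 bears a hydrogen, C5 bears a methylene carbon and C12 bears an aryl ring. Both energies and geometries were produced by a neural network potential, OrbMol v2. Going through the plane brings C5 past C8 and C12 past C10.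

The forecaster read this axis as a crowded one, with both neighbours of N9 substituted and chlorine on one side of the benzene ring, and so started the rings almost at right angles, tipped a little off square by the mismatch between chlorine and H8. There seemed little conjugation to gain from flattening, and the lone pairs at the ring nitrogens offered no relief. In the flat form the forecaster saw the worst contact as Cl3 pressed against C12 and C6, with H8 meeting the methylene group on C5 at the other edge. The pyridine ring was pictured turning square to the triazole, letting chlorine face its pi cloud and not its edge, while the chain on C5 rotated to let its hydrogens, H2 among them, straddle H8. The forecaster then counted the reliefs: the triazole splayed its outer bonds wider than a benzene ring would, N9-C7 could stretch, and both substituents could bend away from chlorine. These reasons put the barrier at a moderate height, well under that of a truly locked axis yet clearly above that of a singly hindered one.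

Now for the calculation. The potential was fitted to ωB97M-V in def2-TZVPD. In the starting form the twist about N9-C7 is about 70°, at the top of the barrier 9°, in the final form about 85°. On the twist at the start the forecaster offered 80°, which is about 10° too wide. Gas-phase electronic energy is meant, counted from the starting minimum. On the calculated path, the molecule crosses a saddle point 30.1 kcal/mol above the start. The path began from a single initial conformer. The guess for the barrier, 15.0 kcal/mol, came out 15.1 kcal/mol too low. The end lies at 0.1 kcal/mol against the start, which counts as level. The dihedral angle C5-N9-C7-C10 measures -179° at the top of the barrier. On the edge where C5 faces C8, the closest contact at the top of the barrier is H2···H8 at 1.72 Å. Where C12 passes C10, C6···Cl3 closes to 2.88 Å at the top of the barrier. The angle N9-C7-C10 moves from 121° in the starting form to 129° at the top of the barrier and to 120° in the final form. A turn about C12-C6 comes with the motion. Only this passage was computed, not the one that brings C5 past C10.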